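The bonds to be made and broken in `C[C:9](=[O:7])[O:8][CH2:6][CH2:4]OC(=O)C(F)(F)F>>C[C:9]([OH:7])=[O:8].O=C(O[CH:4]=[CH2:6])C(F)(F)F` are three: H4-O7 forms, while H4-C4 and C6-O8 break. Three other bonds change order as drawn: C4-C6 rises to a double bond, O8-C9 rises to a double bond, and C9-O7 drops to a single bond. No atom in the drawn structures bears a formal charge.

Where does the reactant hold these atoms? The reactant `C[C:9](=[O:7])[O:8][CH2:6][CH2:4]OC(=O)C(F)(F)F` is a two-carbon chain with an ester group at each end. C6 carries the acetyl ester through O8; C9 is the carbonyl carbon of that ester, and O7 is its doubly bonded oxygen. C4 carries the trifluoroacetyl ester through an oxygen that bears no label, and C4 also carries H4.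

Which hydrogen travels, and to where? H4 goes from C4 to O7, the carbonyl oxygen of the acetyl ester. O7 and C4 are not bonded to each other in the reactant: the path between them runs through C9, O8 and C6. At the saddle point the reacting atoms form a ring of six atoms: H4, O7, C9, O8, C6 and C4.

What does the acetyl ester become? C9 now carries O7 as a hydroxyl oxygen, bonded to the former H4, and O8 as its doubly bonded oxygen. That product is acetic acid, `CC(=O)O`, and the two oxygens have traded roles as drawn.

What is left of the chain? C4 has lost H4 and C6 has lost O8. The two carbons are joined by a double bond in `[CH2:6]=[CH:4]OC(=O)C(F)(F)F`, where C6 is a methylene end and C4 keeps the oxygen of the trifluoroacetyl ester. None of the bonds inside that ester changes.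

How high is the barrier of this step?

Energies are electronic, at B3LYP-D3(BJ)/def2-SVP; the barrier is counted from the minimum at the reactant end of the path; each number in a solvent rests on single points at the gas-phase geometries and is set against the gas phase; 0.5 kcal/mol or less counts as about the same. The step in question takes H4 from C4 to O7 and parts C6 from O8. The calculation gives it a barrier of 51.3 kcal/mol in the gas phase.

With the conductor-like model, acetonitrile raises the barrier by 0.7 kcal/mol; toluene raises it by 0.3 kcal/mol: the second counts as about the same as in the gas phase. With SMD, acetonitrile raises the barrier by 0.7 kcal/mol; toluene raises it by 0.4 kcal/mol: the second counts as about the same as in the gas phase. Which of the two continuum models is used, the conductor-like one or SMD, moves the barrier by no more than 0.5 kcal/mol for either solvent.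

Charges are IAO charges. The named atoms are H4 on C4, the chain carbons C4 and C6, and O7, C9 and O8 of the acetyl ester; at them H4-O7 forms, H4-C4 and C6-O8 break, C4-C6 and O8-C9 each rise to a double bond, and C9-O7 drops to a single bond. At the transition state the named atoms bear 0.36 e more charge, signs aside, than at the reactant end of the path. Of every 100 steps computed alike whose named atoms bear over 0.10 e more charge, signs aside, at the transition state, acetonitrile in the conductor-like model lowers the barrier in 73, leaves it about the same in 20 and raises it in 7: this step is one of the 7 with the higher barrier; in SMD acetonitrile raises this step's barrier.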